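How far does the barrier of this step differ from one level of theory to another?

In `C[C:2](C#N)=[N+:8]=[N-:4].C1CC[C:7](=[S:3])C1>>C[C@@:2]1(C#N)[N:8]=[N:4][C:7]2(CCCC2)[S:3]1`, two bonds form, C2-S3 and N4-C7. None of the drawn bonds breaks. S3-C7 drops to a single bond, and C2-N8 drops to a single bond. Read the labels on the left: C2 carries a methyl group and a cyano group and is joined to N8, and N4 is the terminal nitrogen of that chain. In the partner, C7 belongs to a ring of five carbons and is doubly bonded to S3. The step drawn here, read from left to right, is a 1,3-dipolar cycloaddition of a diazo compound to a thiocarbonyl group. At the saddle point the reacting atoms form a ring of five atoms.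

Now, where do the energies come from? The saddle point and the minima on both sides were optimised at B3LYP-D3(BJ)/def2-SVP, and every other level is a single point on those geometries. The level is B3LYP-D3(BJ)/def2-SVP in the gas phase and the energies are given in electronic energy, unless something else is named; a barrier is counted from the separated molecules. So your question splits in two. Which way does the barrier shift at each other level, and by how much? And what number stands at each level?

Take the shifts before the barriers themselves. We begin with another functional on the same structures. In electronic energy in the gas phase, the change from B3LYP-D3(BJ)/def2-SVP to M06-2X/6-31G(d)//B3LYP-D3(BJ)/def2-SVP raises the barrier, counted from the separated molecules, by 2.5 kcal/mol. Now keep that functional and take a different basis set. In electronic energy in the gas phase, the change from B3LYP-D3(BJ)/def2-SVP to M06-2X/def2-TZVP//B3LYP-D3(BJ)/def2-SVP raises the barrier, counted from the separated molecules, by 5.2 kcal/mol. The last single point keeps the basis set of the optimisation and has a different functional. In electronic energy in the gas phase, the change from B3LYP-D3(BJ)/def2-SVP to PBE0-D3(BJ)/def2-SVP//B3LYP-D3(BJ)/def2-SVP moves the barrier, counted from the separated molecules, by 0.7 kcal/mol, which counts as about the same.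

With the shifts in hand, we can go through the barriers in the same order. The reference for all three shifts comes first: the calculation gives a barrier in electronic energy above the separated molecules at B3LYP-D3(BJ)/def2-SVP in the gas phase that comes to 5.3 kcal/mol. The first single point carries a barrier in electronic energy above the separated molecules at M06-2X/6-31G(d)//B3LYP-D3(BJ)/def2-SVP in the gas phase that comes to 7.8 kcal/mol. The second single point has a barrier in electronic energy above the separated molecules at M06-2X/def2-TZVP//B3LYP-D3(BJ)/def2-SVP in the gas phase that comes to 10.5 kcal/mol. The third single point stands at a barrier in electronic energy above the separated molecules at PBE0-D3(BJ)/def2-SVP//B3LYP-D3(BJ)/def2-SVP in the gas phase that comes to 4.6 kcal/mol. When you quote the barrier of this step, quote its level with it.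

Now the other end of the step, the product `C[C@@:2]1(C#N)[N:8]=[N:4][C:7]2(CCCC2)[S:3]1`, with the new bonds C2-S3 and N4-C7 in place. Where does it lie against the separated starting molecules at each level? The reference here is a -25.0 kcal/mol reaction energy in electronic energy between the separate, relaxed molecules of the two sides at B3LYP-D3(BJ)/def2-SVP in the gas phase. The first single point carries a -31.8 kcal/mol reaction energy in electronic energy between the separate, relaxed molecules of the two sides at M06-2X/6-31G(d)//B3LYP-D3(BJ)/def2-SVP in the gas phase. The second single point has a -27.7 kcal/mol reaction energy in electronic energy between the separate, relaxed molecules of the two sides at M06-2X/def2-TZVP//B3LYP-D3(BJ)/def2-SVP in the gas phase. The third single point stands at a -31.7 kcal/mol reaction energy in electronic energy between the separate, relaxed molecules of the two sides at PBE0-D3(BJ)/def2-SVP//B3LYP-D3(BJ)/def2-SVP in the gas phase.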